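`FC(F)(F)[C:6]#[N+:4][O-:1].CC(=O)/[CH:7]=[CH:8]/C(F)(F)F`

I start with the ring. At the saddle point the reacting atoms O1, N4, C6, C8 and C7 form a ring of five atoms, and the acetyl carbonyl group is s-cis to the reacting C7-C8 double bond. One molecule is `FC(F)(F)[C:6]#[N+:4][O-:1]`, with O1, N4 and C6 in a row and a trifluoromethyl group on C6. The other is `CC(=O)/[CH:7]=[CH:8]/C(F)(F)F`, with the acetyl group on C7 and a trifluoromethyl group on C8. I join the ends. C6-C8 forms. O1-C7 forms. C6-N4 drops to a double bond. C8-C7 drops to a single bond. That gives me `CC(=O)[C@@H:7]1[O:1][N:4]=[C:6](C(F)(F)F)[C@H:8]1C(F)(F)F`, and I accept it as the product. Two bonds form and none breaks.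

The saddle point and the minima on both sides were optimised at B3LYP-D3(BJ)/def2-SVP in the gas phase. All other levels are single points on those structures. Now my questions. How high is the barrier at the level of the geometries? What does each of the other levels make of it? How much energy is set free?

I need a convention for the energies: what follows is electronic energy at B3LYP-D3(BJ)/def2-SVP in the gas phase wherever nothing else is named, with each barrier counted from the separated molecules. Now the heights: with the saddle point and the minima on both sides kept as optimised at B3LYP-D3(BJ)/def2-SVP, the barrier in electronic energy above the separated molecules in the gas phase comes to 2.9 kcal/mol at B3LYP-D3(BJ)/def2-SVP, 1.4 kcal/mol at B3LYP-D3(BJ)/6-31G(d), 7.6 kcal/mol at B3LYP-D3(BJ)/def2-TZVP, 7.8 kcal/mol at M06-2X/6-311+G(d,p), 7.2 kcal/mol at PBE0-D3(BJ)/def2-TZVP and 6.6 kcal/mol at ωB97X-D/def2-SVP.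

Next, the reaction energies, level by level. For the level of the geometries the calculation yields a reaction energy in electronic energy between the separate, relaxed molecules of the two sides at B3LYP-D3(BJ)/def2-SVP in the gas phase that comes to -48.3 kcal/mol. The next basis set brings a reaction energy in electronic energy between the separate, relaxed molecules of the two sides at B3LYP-D3(BJ)/6-31G(d)//B3LYP-D3(BJ)/def2-SVP in the gas phase that comes to -51.6 kcal/mol. Then comes a reaction energy in electronic energy between the separate, relaxed molecules of the two sides at B3LYP-D3(BJ)/def2-TZVP//B3LYP-D3(BJ)/def2-SVP in the gas phase that comes to -41.6 kcal/mol. I go on to a reaction energy in electronic energy between the separate, relaxed molecules of the two sides at M06-2X/6-311+G(d,p)//B3LYP-D3(BJ)/def2-SVP in the gas phase that comes to -54.7 kcal/mol. After that I note a reaction energy in electronic energy between the separate, relaxed molecules of the two sides at PBE0-D3(BJ)/def2-TZVP//B3LYP-D3(BJ)/def2-SVP in the gas phase that comes to -50.2 kcal/mol. The series closes with a reaction energy in electronic energy between the separate, relaxed molecules of the two sides at ωB97X-D/def2-SVP//B3LYP-D3(BJ)/def2-SVP in the gas phase that comes to -55.3 kcal/mol.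

Now the shifts of the barrier against the level of the geometries, in the same order. In electronic energy in the gas phase, the change from B3LYP-D3(BJ)/def2-SVP to B3LYP-D3(BJ)/6-31G(d)//B3LYP-D3(BJ)/def2-SVP lowers the barrier, counted from the separated molecules, by 1.4 kcal/mol. In electronic energy in the gas phase, the change from B3LYP-D3(BJ)/def2-SVP to B3LYP-D3(BJ)/def2-TZVP//B3LYP-D3(BJ)/def2-SVP raises the barrier, counted from the separated molecules, by 4.7 kcal/mol. In electronic energy in the gas phase, the change from B3LYP-D3(BJ)/def2-SVP to M06-2X/6-311+G(d,p)//B3LYP-D3(BJ)/def2-SVP raises the barrier, counted from the separated molecules, by 4.9 kcal/mol. In electronic energy in the gas phase, the change from B3LYP-D3(BJ)/def2-SVP to PBE0-D3(BJ)/def2-TZVP//B3LYP-D3(BJ)/def2-SVP raises the barrier, counted from the separated molecules, by 4.4 kcal/mol. In electronic energy in the gas phase, the change from B3LYP-D3(BJ)/def2-SVP to ωB97X-D/def2-SVP//B3LYP-D3(BJ)/def2-SVP raises the barrier, counted from the separated molecules, by 3.8 kcal/mol.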